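`CC(C)[C@H:8]1[CH:2]=[CH:1][S:7]1`

I start with the groups. An isopropyl group sits on C8, and C8 also carries one hydrogen. C1 and C2 carry one hydrogen each. S7 carries no group at all. The reaction is this: `CC(C)[C@H:8]1[CH:2]=[CH:1][S:7]1>>CC(C)/[CH:8]=[CH:2]/[CH:1]=[S:7]`.

I read the left side. It has a four-membered ring. Going round it, I meet S7, C1, C2, C8, and then S7 again. C1 and C2 share the double bond of the ring. C8 is the saturated ring carbon, and it is drawn as a stereocentre.

I read the right side. It is an open chain. The isopropyl group stays on C8. C2 stands between C1 and C8, as it does in the ring. S7 is now a terminal atom, and C1 is its one partner. The chain is drawn trans across C2-C8.

Now the bonds. S7-C8 breaks. C8 is the carbon that loses S7. C2-C8 rises to a double bond. S7-C1 rises to a double bond. C1-C2 drops to a single bond. I have all of these in the ring of the left side, and I keep them in mind.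

As drawn, from left to right, this step is a four-electron ring opening of a 2H-thiete.

Energies come next. What follows is electronic energy at B3LYP-D3(BJ)/def2-SVP in the gas phase, with each barrier counted from the minimum at the reactant end of the path, wherever nothing else is named. Bond orders come with them, and the charges are IAO charges and the bond orders are of Wiberg's kind, in the IAO basis.

I look at S7-C8. Once 27% of the stretch of the path in which the bonds change lies behind, the electronic energy at B3LYP-D3(BJ)/def2-SVP in the gas phase has come to 16.3 kcal/mol above the minimum at the reactant end of the path; S7-C8 measures 2.25 Å (bond order 0.84).

Where does the transition state lie? The transition state is reached at 57% of the stretch of the path in which the bonds change.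

How high is the barrier? The calculation gives a 21.5 kcal/mol barrier at B3LYP-D3(BJ)/def2-SVP in the gas phase, in electronic energy, above the minimum at the reactant end of the path. Beside it stands a 27.4 kcal/mol barrier at ωB97M-V/def2-TZVP//B3LYP-D3(BJ)/def2-SVP in the gas phase, in electronic energy, above the minimum at the reactant end of the path.

How far has the bond change come at the transition state? Judged by how far the bond change has come at the transition state, 48% (under 40% early, over 60% late), the transition state is central; the per cent of the stretch says where it lies on the way, which is another measure.

Where along the stretch has S7-C8 made half of its change? S7-C8 has made half of its change by 58% of the stretch of the path in which the bonds change. The path runs in one stage.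

I go back to S7-C8 once more, on the far side of the transition state. Once 95% of the stretch of the path in which the bonds change lies behind, the electronic energy at B3LYP-D3(BJ)/def2-SVP in the gas phase has come to 13.9 kcal/mol above the minimum at the reactant end of the path; S7-C8 measures 2.73 Å (bond order 0.20).

The point at 95% of that stretch is not the path's end: its energy stands 21.8 kcal/mol above the minimum at the product end of the path. For the whole step, the calculation has a -7.9 kcal/mol reaction energy at B3LYP-D3(BJ)/def2-SVP in the gas phase, in electronic energy, between the minima at the two ends of the path.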